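Question: how does `CNC(=O)C(N)C=O` split into `NC=C=O` and `CNC=O` in a single elementary step, and what does the step cost?

Start with the labelled structure `C[NH:4][C:5](=[O:8])[CH:2](N)[CH:3]=O`. C2 is the central carbon: it carries an amino group, the formyl carbon C3 and the amide carbonyl carbon C5. C5 bears the oxygen O8 and the amide nitrogen N4, which holds a methyl group and one hydrogen. C3 is an aldehyde carbon with its own oxygen. In the products `N[CH:2]=[C:5]=[O:8]` and `C[NH:4][CH:3]=O`, the formyl carbon sits on the nitrogen. Reading off the changes: N4-C3 forms, C2-C3 breaks, and N4-C5 breaks. C2-C5 rises to a double bond. The atoms N4, C3, C2 and C5 are linked in a cycle once the new bond is counted, so the reacting atoms make a ring of four.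

Three things are open. Does the formyl carbon leave C2 while it binds to N4, or does one event wait for the other? When does the nitrogen let go of C5? And where between the two ends does the saddle point lie?

The geometry comes first. At B3LYP-D3(BJ)/def2-SVP in the gas phase, the saddle point shows N4-C3 at 1.63 Å and C2-C3 at 2.09 Å and N4-C5 at 1.54 Å at the transition state. For scale, the starting structure has C2-C3 measuring 1.52 Å at the reactant end of the path and N4-C5 measuring 1.36 Å.

How much bonding stands behind these distances? By the bond orders, the Wiberg bond order (IAO basis) of N4-C3 at the transition state, 0.70, is larger than that of C2-C3, 0.43. On progress, N4-C3 has come 55% of the way from its reactant to its product Wiberg bond order at the transition state, and C2-C3 has come 56% of the way from its reactant to its product Wiberg bond order. For the amide bond, N4-C5 has come 37% of the way from its reactant to its product Wiberg bond order. What has happened meanwhile to the backbone of the ketene fragment? The calculation gives C2-C5 with a Wiberg bond order (IAO basis) of 1.17.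

Now the sequence. Along the path N4-C3 and C2-C3 change together. As for the nitrogen's two bonds, along the path N4-C3 changes before N4-C5. Is there a resting point between these events? At this level the path runs in one stage, and the transition state is central.

Which motion carries the molecule over the top? The saddle point has a single imaginary frequency of 343i cm-1; in it C2-C3 makes up 69% of the motion in the imaginary mode, while N4-C3 makes up 26% of the motion in the imaginary mode.

Does the nitrogen give up charge as it reaches for C3? The calculation gives an IAO charge of -0.32 e on N4 at the reactant end of the path and an IAO charge of -0.19 e on N4 at the transition state.

Only the energies remain. This level of theory gives a barrier of 50.3 kcal/mol in electronic energy above the minimum at the reactant end of the path, and the step ends at a reaction energy of 20.8 kcal/mol in electronic energy.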